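Let us put the whole step on the board: `Fc1ccc([N:9]=[N+:8]=[N-:4])cc1.N#C[C:6]#[C:7]C#N>>N#C[c:6]1[n:9](-c2ccc(F)cc2)[n:8][n:4][c:7]1C#N`. On the left, N9 carries a fluorophenyl ring with the fluorine para to it, N8 stands in the middle with its formal positive charge, and N4 at the end of the chain bears the formal negative charge. On the other partner, C6 and C7 are joined by a triple bond, and each of them carries a cyano group. As drawn, from left to right, this step is a 1,3-dipolar cycloaddition of an azide to an alkyne. Two bonds form, N9-C6 and N4-C7. The product as drawn has a five-membered ring of three nitrogens and two carbons, with both cyano groups on it and the fluorophenyl ring on one nitrogen.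

What would we look for from the structures alone? One would expect the two cyano groups to pull electron density out of the triple bond. That should drop the alkyne's empty orbital in energy, and the azide's filled orbital should pair well with it. The forecaster reasoned that the barrier would sit well below that of an unactivated alkyne. It also reasoned that losing the linear azide and bending the alkyne would cost deformation energy. That cost should keep the barrier from being very small. The forecaster argued that two pi bonds would be traded for two sigma carbon-nitrogen bonds. It expected the new ring and the relief of the high-energy alkyne to make the step strongly exothermic.

Now we turn to the calculation and fix our terms. Unless something else is named, an energy here is an electronic energy at ωB97M-V/def2-TZVP on geometries from B3LYP-D3(BJ)/def2-SVP in the gas phase and a barrier is counted from the separated molecules. At the saddle point the calculation finds a barrier that comes to 16.0 kcal/mol in electronic energy above the separated molecules at ωB97M-V/def2-TZVP//B3LYP-D3(BJ)/def2-SVP in the gas phase. The blind forecast of 13.0 kcal/mol for the barrier in electronic energy above the separated molecules at ωB97M-V/def2-TZVP//B3LYP-D3(BJ)/def2-SVP in the gas phase was 3.0 kcal/mol too low.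

Let us walk that barrier through the kinds of energy, starting from the bare electronic value. Zero-point energy brings us to a barrier that comes to 16.4 kcal/mol in electronic energy with zero-point energy above the separated molecules at ωB97M-V/def2-TZVP//B3LYP-D3(BJ)/def2-SVP in the gas phase. Enthalpy then gives a barrier that comes to 16.0 kcal/mol in enthalpy above the separated molecules at ωB97M-V/def2-TZVP//B3LYP-D3(BJ)/def2-SVP in the gas phase. The free energy of activation is the difference in free energy between the saddle point and the starting molecules, at a stated temperature and standard state. Here we write a barrier that comes to 27.1 kcal/mol in free energy (harmonic, 1 atm) above the separated molecules at ωB97M-V/def2-TZVP//B3LYP-D3(BJ)/def2-SVP in the gas phase. Going from electronic energy to free energy (harmonic, 1 atm) at B3LYP-D3(BJ)/def2-SVP in the gas phase raises the barrier, counted from the separated molecules, by 11.1 kcal/mol. Our treatment of the low modes comes next, and it brings a barrier that comes to 28.1 kcal/mol in free energy (low modes after Grimme, 1 atm) above the separated molecules at ωB97M-V/def2-TZVP//B3LYP-D3(BJ)/def2-SVP in the gas phase. The standard state is the last choice on the board, with a barrier that comes to 25.3 kcal/mol in free energy (harmonic, 1 M) above the separated molecules at ωB97M-V/def2-TZVP//B3LYP-D3(BJ)/def2-SVP in the gas phase. Both choices at once leave us with a barrier that comes to 26.2 kcal/mol in free energy (low modes after Grimme, 1 M) above the separated molecules at ωB97M-V/def2-TZVP//B3LYP-D3(BJ)/def2-SVP in the gas phase.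

Where does the step lead? The path ends on a -67.9 kcal/mol reaction energy in electronic energy between the minima at the two ends of the path at ωB97M-V/def2-TZVP//B3LYP-D3(BJ)/def2-SVP in the gas phase. Its ends also carry a -60.1 kcal/mol reaction energy in electronic energy between the minima at the two ends of the path at B3LYP-D3(BJ)/def2-SVP in the gas phase. The full step comes to a -71.5 kcal/mol reaction energy in electronic energy between the separate, relaxed molecules of the two sides at ωB97M-V/def2-TZVP//B3LYP-D3(BJ)/def2-SVP in the gas phase. The blind forecast of -66.0 kcal/mol for the reaction energy in electronic energy between the separate, relaxed molecules of the two sides at ωB97M-V/def2-TZVP//B3LYP-D3(BJ)/def2-SVP in the gas phase was 5.5 kcal/mol too high.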